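Look first at what sits on the reacting atoms: `COC[N:6]=[N+:1]=[N-:3].C[C:8](CO)=[CH2:2]>>COC[N:6]1[N:1]=[N:3][CH2:2][C@:8]1(C)CO`. On the azide, N6 carries a methoxymethyl group, while N1 and N3 bear no further group. On the alkene, C2 is a bare methylene end, and C8 bears a methyl group and a hydroxymethyl group. As drawn, from left to right, this step is a 1,3-dipolar cycloaddition of an azide to an alkene. Which bonds change? N6-C8 forms and N3-C2 forms, so a five-membered ring closes. C8-C2 drops to a single bond, and N6-N1 drops to a single bond.

What would you say from the structures alone? The forecaster reasoned that the methoxymethyl group would leave the azide close to a simple alkyl azide. The forecaster judged the alkene unactivated. It argued that building a fully substituted carbon at C8 would raise the barrier. The forecaster thought the frontier orbital gaps large in both directions, and it concluded that the pairing would be sluggish. The forecaster reasoned that trading two pi bonds for two new sigma bonds would release energy. It expected the new ring to hand back some of that gain.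

Now you need a convention for the count. What follows is electronic energy at ωB97M-V/def2-TZVP on geometries from B3LYP-D3(BJ)/def2-SVP in the gas phase, with each barrier counted from the separated molecules, wherever nothing else is named. How high is the saddle point? The calculation finds a 20.1 kcal/mol barrier in electronic energy above the separated molecules at ωB97M-V/def2-TZVP//B3LYP-D3(BJ)/def2-SVP in the gas phase. The blind forecast of 25.0 kcal/mol for the barrier in electronic energy above the separated molecules at ωB97M-V/def2-TZVP//B3LYP-D3(BJ)/def2-SVP in the gas phase lies 4.9 kcal/mol over the calculated value.

What if you start from the complex the partners form? Then you get a 24.3 kcal/mol barrier in electronic energy above the complex of the two partners at ωB97M-V/def2-TZVP//B3LYP-D3(BJ)/def2-SVP in the gas phase. How far apart do the two zeros lie? Counted from the complex of the two partners the barrier in electronic energy at B3LYP-D3(BJ)/def2-SVP in the gas phase is 5.2 kcal/mol higher than counted from the separated molecules. Keep basis-set superposition in mind: with a double-zeta basis, partners that sit close use each other's basis functions, so the complex and the saddle point both come out a few kcal/mol too low relative to the separated molecules.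

Now keep the structures fixed and change the method. Level after level on the same structures (the saddle point and the minima on both sides, from B3LYP-D3(BJ)/def2-SVP), the barrier in electronic energy above the separated molecules in the gas phase reads 13.8 kcal/mol at B3LYP-D3(BJ)/def2-SVP, 20.3 kcal/mol at B3LYP/6-31G(d), 18.0 kcal/mol at B3LYP-D3(BJ)/def2-TZVP, 17.4 kcal/mol at M06-2X/6-31G(d) and 20.1 kcal/mol at ωB97M-V/def2-TZVP. What does each change amount to? With B3LYP-D3(BJ)/def2-SVP as the reference, B3LYP/6-31G(d)//B3LYP-D3(BJ)/def2-SVP gives a barrier, counted from the separated molecules, that is 6.5 kcal/mol higher, in electronic energy in the gas phase. Next, with B3LYP-D3(BJ)/def2-SVP as the reference, B3LYP-D3(BJ)/def2-TZVP//B3LYP-D3(BJ)/def2-SVP gives a barrier, counted from the separated molecules, that is 4.2 kcal/mol higher, in electronic energy in the gas phase. Last, with B3LYP-D3(BJ)/def2-SVP as the reference, M06-2X/6-31G(d)//B3LYP-D3(BJ)/def2-SVP gives a barrier, counted from the separated molecules, that is 3.6 kcal/mol higher, in electronic energy in the gas phase.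

And a surrounding medium? The barrier, counted from the separated molecules, moves by 0.9 kcal/mol on the way from the gas phase into a conductor-like polarizable continuum model of acetonitrile, at B3LYP-D3(BJ)/def2-SVP, in electronic energy: the two values count as about the same. Next, the barrier, counted from the separated molecules, moves by 0.2 kcal/mol on the way from the gas phase into the SMD (solvation model based on density) continuum model of acetonitrile, at B3LYP-D3(BJ)/def2-SVP, in electronic energy: the two values count as about the same. Then the barrier, counted from the separated molecules, moves by 0.6 kcal/mol on the way from the gas phase into a conductor-like polarizable continuum model of toluene, at B3LYP-D3(BJ)/def2-SVP, in electronic energy: the two values count as about the same. Finally, the barrier, counted from the separated molecules, moves by 0.5 kcal/mol on the way from the gas phase into the SMD (solvation model based on density) continuum model of toluene, at B3LYP-D3(BJ)/def2-SVP, in electronic energy: the two values count as about the same.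

Where does the step lead? The step has a reaction energy of -35.8 kcal/mol in electronic energy between the separate, relaxed molecules of the two sides at ωB97M-V/def2-TZVP//B3LYP-D3(BJ)/def2-SVP in the gas phase. The blind forecast of -26.0 kcal/mol for the reaction energy in electronic energy between the separate, relaxed molecules of the two sides at ωB97M-V/def2-TZVP//B3LYP-D3(BJ)/def2-SVP in the gas phase lies 9.8 kcal/mol over the calculated value. The path has a reaction energy of -24.8 kcal/mol in electronic energy between the minima at the two ends of the path at ωB97M-V/def2-TZVP//B3LYP-D3(BJ)/def2-SVP in the gas phase. The same path gives a reaction energy of -20.9 kcal/mol in electronic energy between the minima at the two ends of the path at B3LYP-D3(BJ)/def2-SVP in the gas phase.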